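Start with what is drawn. Partner A is `[O-:8][N+:9]#[C:5]Br`, which bears C5, O8 and N9, and partner B is `[CH2:2]=[CH:6]C(=O)C(C)(C)C`, which bears C2 and C6. In partner A a bromine sits on C5, and C5 is tied through N9 to the terminal oxygen O8, which carries the formal negative charge while N9 carries the positive one. In partner B the vinyl group ends in the methylene carbon C2, and its inner carbon C6 bears the ketone carbonyl, with a tert-butyl group on the other side of that carbonyl. The whole change is `Br[C:5]#[N+:9][O-:8].CC(C)(C)C(=O)[CH:6]=[CH2:2]>>CC(C)(C)C(=O)[C@@H:6]1[O:8][N:9]=[C:5](Br)[CH2:2]1`. Two bonds have to form: C5-C2 is a new bond, and O8-C6 is a new bond. With them the reacting atoms close a ring of five atoms, and the acyl group ends up on the ring carbon next to the oxygen. C5-N9 drops to a double bond. C2-C6 drops to a single bond.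

What would one expect from the structures alone? The forecaster reasoned that the ketone makes the alkene the electron-accepting side of the pair. It reasoned that C2 carries the greater share of the empty alkene orbital and is open to approach, so the carbon-carbon contact should be the tighter one at the saddle point. The oxygen-carbon contact was expected to trail, since C6 carries the acyl group. For the barrier, the forecaster argued that joining two molecules into one costs entropy, and it mistakenly thought the s-cis enone would add a small penalty on top, though a tert-butyl vinyl ketone in fact prefers the s-cis conformation.

Now the geometry of the saddle point, in which the ketone carbonyl is s-cis to the reacting C2-C6 double bond. The optimised structure has lengths of 2.24 Å for C5-C2 and 2.50 Å for O8-C6 at the transition state. On the carbon-carbon distance, the forecast of 2.18 Å for C5-C2 came out 0.06 Å too short, which counts as a hit. The forecast of 2.50 Å for O8-C6 came out exactly right, which counts as a hit.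

How far has each new bond come? One note on definitions: the bond orders are of Wiberg's kind, in the IAO basis and the charges are IAO charges, at B3LYP-D3(BJ)/def2-SVP. By that count, C5-C2 has covered 26% of the way to its product bond order at the transition state, and O8-C6 has covered 16% of the way to its product bond order. Concerning which bond is further on, the blind forecast that C5-C2 would be further along than O8-C6 at the transition state has the numbers leaning in its favour: they put C5-C2 ahead, though not by enough on every measure for a firm call. Following the path through the saddle point, along the path C5-C2 changes before O8-C6, and along the path the bonds change in one stage.

What does it cost to bend each partner into shape? Here energies come in, and what follows is free energy (low modes after Grimme, 1 M) at ωB97M-V/def2-TZVP on geometries from B3LYP-D3(BJ)/def2-SVP in the gas phase wherever nothing else is named, with each barrier counted from the separated molecules. Between the two molecules, the electronic distortion energy of partner B at B3LYP-D3(BJ)/def2-SVP in the gas phase, 3.4 kcal/mol, is smaller than that of partner A, 11.7 kcal/mol. Set against that cost is an electronic interaction energy of -13.8 kcal/mol between the two distorted partners at the transition state at B3LYP-D3(BJ)/def2-SVP in the gas phase.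

How high is the climb? The calculation arrives at an 18.2 kcal/mol barrier in free energy (low modes after Grimme, 1 M) above the separated molecules at ωB97M-V/def2-TZVP//B3LYP-D3(BJ)/def2-SVP in the gas phase. As to the height, the blind forecast of 25.5 kcal/mol for the barrier in free energy (low modes after Grimme, 1 M) above the separated molecules at ωB97M-V/def2-TZVP//B3LYP-D3(BJ)/def2-SVP in the gas phase came out 7.3 kcal/mol too high. The step ends at the ring product with a reaction energy in free energy (low modes after Grimme, 1 M) between the separate, relaxed molecules of the two sides at ωB97M-V/def2-TZVP//B3LYP-D3(BJ)/def2-SVP in the gas phase that comes to -42.2 kcal/mol.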